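The bonds to be made and broken can be read from the labels in `C[C:5]([CH:2]=[CH2:3])=[CH2:4].C[CH:6]=[S:1]>>C[C:5]1=[CH:2][CH2:3][S:1][C@@H:6](C)[CH2:4]1`. The step drawn here, read from left to right, is a hetero-Diels-Alder reaction of a diene with a thiocarbonyl compound. C4-C6 forms, from one methylene end of the diene to the thiocarbonyl carbon, and C3-S1 forms, from the other methylene end to sulfur. The diene is isoprene: C5, the inner carbon next to C4, bears the methyl group, and C2, the inner carbon next to C3, bears a hydrogen. The partner is thioacetaldehyde, whose C6 carries a methyl group and a hydrogen. C6-S1 drops to a single bond, C4-C5 drops to a single bond, C2-C3 drops to a single bond, and C5-C2 rises to a double bond. The new six-membered ring holds one sulfur atom, and C6 is now a stereocentre.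

Harmonic frequencies, geometries and energies all come from B3LYP-D3(BJ)/def2-SVP, gas phase; both barriers are heights above the separated molecules; throughout this class two molecules meet at the saddle point. Vibrations keep half a quantum each even at absolute zero: the zero-point energy; its change on the way to the saddle point goes into the barrier. The correction of +1.6 kcal/mol carries this step's electronic barrier, 5.1 kcal/mol, to the barrier with zero-point energy, 6.7 kcal/mol. 148 steps counted for the class: a median correction of +1.4 kcal/mol, four in five between +0.9 kcal/mol and +1.8 kcal/mol; this step's correction lies inside that range. Add 1.4 kcal/mol to a further step's electronic barrier to estimate its barrier with zero-point energy; of the class's counted steps at least four in five lay within the margin, 0.5 kcal/mol. For this step the sum is 6.5 kcal/mol, the computed barrier 6.7 kcal/mol: a gap of 0.2 kcal/mol, inside the margin.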